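In the labelled structures of `C[c:7]1[n:3][n:11][cH:2][n:1][n:6]1.CN(C)C(=O)[CH:9]=[CH2:8]>>CN(C)C(=O)[C@H:9]1[C@H:2]2[N:11]=[N:3][C@:7](C)([N:6]=[N:1]2)[CH2:8]1`, C7 of the ring bears a methyl group, C2 bears a hydrogen, C9 of the alkene bears a dimethylamide group through its carbonyl carbon, and C8 is a methylene end. The step drawn here, read from left to right, is a Diels-Alder reaction of an azine with an alkene. The azine `C[c:7]1[n:3][n:11][cH:2][n:1][n:6]1` is a methyl-substituted tetrazine, a six-membered ring of four nitrogen atoms and two carbon atoms. The alkene `[CH2:8]=[CH:9]C(=O)N(C)C` is the dimethylamide of acrylic acid. The product `CN(C)C(=O)[C@@H:9]1[CH2:8][C@:7]2(C)[N:3]=[N:11][C@H:2]1[N:1]=[N:6]2` is a bicyclic molecule with C2 and C7 as its bridgeheads, joined by three bridges of two atoms each: N3-N11, N6-N1 and C8-C9. Two bonds form, C7-C8 and C2-C9, and none breaks as drawn. C8-C9 drops to a single bond. N3-N11 and N6-N1 each rise to a double bond, while C7-N3, C7-N6, N1-C2 and N11-C2 each drop to a single bond. In the product, C7 has the methyl carbon, N3, N6 and C8 as its neighbours, and C2 has its hydrogen, N1, N11 and C9. In the carbon bridge, C9 with the dimethylamide group adjoins C2, and the methylene C8 adjoins C7. All energies are electronic energies in the gas phase; a reaction energy is the difference between the separate, relaxed molecules of the two sides; only the level of the energy changes: the geometries are those of B3LYP-D3(BJ)/def2-SVP. For this step the calculation gives a reaction energy of -22.7 kcal/mol at B3LYP-D3(BJ)/def2-SVP and of -26.0 kcal/mol at ωB97M-V/def2-TZVP; the shift is -3.3 kcal/mol. Over 586 counted steps of this class, the median shift is -3.8 kcal/mol, with eight of ten between -5.1 kcal/mol and -2.7 kcal/mol; among those counted, this step lies inside that span. For a further step of this class, the estimate of the reaction energy at ωB97M-V/def2-TZVP is the value at B3LYP-D3(BJ)/def2-SVP less 3.8 kcal/mol, give or take 1.3 kcal/mol, that span's farthest reach from its median; that margin is on the change of level alone. On this step: -22.7 kcal/mol less 3.8 kcal/mol gives -26.5 kcal/mol; at ωB97M-V/def2-TZVP the calculation gives -26.0 kcal/mol; the difference, 0.5 kcal/mol, is inside the margin.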